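`C=CC[N+:9](=[CH2:3])[O-:7].CO[C:4]#[C:6]C`

Look at the ring of five atoms in which the bonds change at the saddle point: C3, N9 and O7 from one partner, C4 and C6 from the other. The three-atom partner is `C=CC[N+:9](=[CH2:3])[O-:7]`, where N9 carries the formal positive charge, O7 the negative one, and C3 is the methylene end. The two-atom partner is the alkyne `CO[C:4]#[C:6]C`, with a methoxy group on C4 and a methyl group on C6. What has to happen? Two bonds form: C3-C6 closes between the two carbons, and O7-C4 closes between the oxygen and the methoxy-bearing carbon. In the drawn structures C3-N9 drops to a single bond, and the triple bond of the alkyne is a double bond in the product `C=CC[N:9]1[CH2:3][C:6](C)=[C:4](OC)[O:7]1`. You see an allyl group on N9 as well; it is the same on both sides of the arrow.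

Now you need energies, and you need to know what they refer to. Here is the convention: barriers are counted from the complex of the two partners; unless something else is named they are given in electronic energy, in the gas phase, at B3LYP-D3(BJ)/def2-SVP. That level is also the one at which the saddle point and the minima on both sides were optimised; every other level is a single point on those structures.

So what is open? How much does the barrier of this one step depend on the level that you name with it? In which direction does each change of level act?

Take the shifts one level at a time. To begin, going from B3LYP-D3(BJ)/def2-SVP to M06-2X/6-31G(d)//B3LYP-D3(BJ)/def2-SVP, in electronic energy in the gas phase, raises the barrier, counted from the complex of the two partners, by 1.5 kcal/mol. Next, going from B3LYP-D3(BJ)/def2-SVP to PBE0-D3(BJ)/def2-TZVP//B3LYP-D3(BJ)/def2-SVP, in electronic energy in the gas phase, moves the barrier, counted from the complex of the two partners, by 0.3 kcal/mol, which counts as about the same. Then come the two range-separated names on your list: going from B3LYP-D3(BJ)/def2-SVP to ωB97M-V/def2-TZVP//B3LYP-D3(BJ)/def2-SVP, in electronic energy in the gas phase, raises the barrier, counted from the complex of the two partners, by 2.4 kcal/mol. Finally, going from B3LYP-D3(BJ)/def2-SVP to ωB97X-D/def2-TZVP//B3LYP-D3(BJ)/def2-SVP, in electronic energy in the gas phase, raises the barrier, counted from the complex of the two partners, by 4.7 kcal/mol.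

How high is the barrier itself at each level? In the same order of levels, with the saddle point and the minima on both sides kept as optimised at B3LYP-D3(BJ)/def2-SVP, the barrier in electronic energy above the complex of the two partners in the gas phase comes to 16.7 kcal/mol at B3LYP-D3(BJ)/def2-SVP, 18.3 kcal/mol at M06-2X/6-31G(d), 17.0 kcal/mol at PBE0-D3(BJ)/def2-TZVP, 19.1 kcal/mol at ωB97M-V/def2-TZVP and 21.4 kcal/mol at ωB97X-D/def2-TZVP.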